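Which groups sit on the reacting atoms? In `C[S@@:7](=[O:5])[CH2:9][CH2:1]c1ccccc1F` the sulfur S7 carries a methyl group, the oxygen O5 and the methylene carbon C9, and it is drawn with a defined configuration. C9 is bonded to C1. C1 is a benzylic carbon: it carries H1, one further hydrogen and a benzene ring with a fluorine on the ring carbon next to the point of attachment.

What is the step as drawn? It reads `C[S@@:7](=[O:5])[CH2:9][CH2:1]c1ccccc1F>>C[S:7][OH:5].Fc1ccccc1[CH:1]=[CH2:9]`.

The step drawn here, read from left to right, is a sulfoxide syn elimination.

How are the reacting atoms linked in the reactant? Read along the bonds, O5, S7, C9, C1 and H1 make one path of five atoms, with O5 at one end and H1 at the other. The methyl group on S7 and the fluorinated ring on C1 stand off this path. The structures on both sides are drawn neutral, with formal charges on none of the atoms.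

Which bonds change? Two bonds break: H1-C1 and C9-S7. One bond forms: H1-O5, between the two ends of the path. C1-C9, a single bond in the reactant, rises to a double bond, and S7-O5, drawn as a double bond, drops to a single bond.

What is new on the product side? The one molecule becomes two. In `C[S:7][OH:5]`, S7 bears the methyl group and O5, and O5 now bears the former H1. In `Fc1ccccc1[CH:1]=[CH2:9]`, the new feature is the C1-C9 double bond: C1 bears the fluorinated ring and one hydrogen, and C9 is a methylene end.

B3LYP-D3(BJ)/def2-SVP, gas phase, for energies, geometries and harmonic frequencies alike; in this class one molecule passes through the saddle point, and both barriers count from the reactant at its lowest located minimum.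

Vibrations keep half a quantum each even at absolute zero: the zero-point energy; its change on the way to the saddle point goes into the barrier.

The barrier goes from 24.5 kcal/mol in electronic energy to 20.4 kcal/mol with zero-point energy: by -4.1 kcal/mol.

66 reactions of the class are counted: their median correction is -4.0 kcal/mol, and four of five run from -4.3 kcal/mol to -3.6 kcal/mol.

What to try on a further reaction of the class: take off 4.0 kcal/mol, allow a margin of 0.4 kcal/mol; at least four cases in five stayed inside that.

24.5 kcal/mol less 4.0 kcal/mol leaves 20.5 kcal/mol; computed: 20.4 kcal/mol; the gap, 0.1 kcal/mol, lies inside the margin.

How often such an estimate holds was counted on some computed cases of the class; for further cases it may hold less often.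

With the geometries unchanged, a better level, ωB97M-V/def2-TZVP, gives this step an electronic barrier of 35.1 kcal/mol.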